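`C[N-:5][N+:2]#[C:4]c1cccc(C#N)c1.N#CC[N:6]=[CH2:7]`

At the saddle point the ring in which the bonds change has five atoms, C4, N2, N5, C7 and N6, and the labels of the reaction as drawn name them: `C[N-:5][N+:2]#[C:4]c1cccc(C#N)c1.N#CC[N:6]=[CH2:7]>>C[N:5]1[N:2]=[C:4](c2cccc(C#N)c2)[N:6](CC#N)[CH2:7]1`.

What does each partner bring to that ring? In the first partner, N5 carries a methyl group and is bonded to N2, N2 is triply bonded to C4, and C4 carries a benzene ring that bears a cyano group. In the second partner, N6 is doubly bonded to C7 and carries a cyanomethyl group.

Which bonds change as drawn? Two bonds form, C4-N6 and N5-C7. N6-C7 drops to a single bond, and C4-N2, drawn triple on the left, is drawn double on the right. The step drawn here, read from left to right, is a 1,3-dipolar cycloaddition of a nitrile imine to an imine.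

How high is the saddle point at the level where the structures were found? The saddle point and the minima on both sides were optimised at B3LYP-D3(BJ)/def2-SVP, and each other level here is a single point on those structures. Unless something else is named, an energy here is an electronic energy at B3LYP-D3(BJ)/def2-SVP in the gas phase and a barrier is counted from the complex of the two partners. The calculation finds a 5.0 kcal/mol barrier above the complex of the two partners, in electronic energy at B3LYP-D3(BJ)/def2-SVP in the gas phase. For the step as a whole, it has a reaction energy that comes to -52.3 kcal/mol between the minima at the two ends of the path, in electronic energy at B3LYP-D3(BJ)/def2-SVP in the gas phase.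

What do these two quantities come to at ωB97M-V/def2-TZVP? A single point on the optimised structures returns a 6.4 kcal/mol barrier above the complex of the two partners, in electronic energy at ωB97M-V/def2-TZVP//B3LYP-D3(BJ)/def2-SVP in the gas phase. The step as a whole comes out with a reaction energy that comes to -60.2 kcal/mol between the minima at the two ends of the path, in electronic energy at ωB97M-V/def2-TZVP//B3LYP-D3(BJ)/def2-SVP in the gas phase. How large is the shift in the barrier? Going from B3LYP-D3(BJ)/def2-SVP to ωB97M-V/def2-TZVP//B3LYP-D3(BJ)/def2-SVP, in electronic energy in the gas phase, raises the barrier, counted from the complex of the two partners, by 1.4 kcal/mol.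

The remaining level is ωB97X-D/6-311+G(d,p), and the questions are the same. Its single point returns a 7.4 kcal/mol barrier above the complex of the two partners, in electronic energy at ωB97X-D/6-311+G(d,p)//B3LYP-D3(BJ)/def2-SVP in the gas phase. For the step as a whole, the calculation has a reaction energy that comes to -58.9 kcal/mol between the minima at the two ends of the path, in electronic energy at ωB97X-D/6-311+G(d,p)//B3LYP-D3(BJ)/def2-SVP in the gas phase. And the shift in the barrier? Going from B3LYP-D3(BJ)/def2-SVP to ωB97X-D/6-311+G(d,p)//B3LYP-D3(BJ)/def2-SVP, in electronic energy in the gas phase, raises the barrier, counted from the complex of the two partners, by 2.4 kcal/mol.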